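How far along its path does the saddle point lie when this diazo compound meets this bromoalkyne, and does that go with the rest of its class?

Good question, and the place to begin is the ring of atoms in which the bonds change, which you can read from the reaction as drawn: `C[Si](C)(C)[C:3](C)=[N+:6]=[N-:9].Br[C:1]#[CH:7]>>C[Si](C)(C)[C@:3]1(C)[N:6]=[N:9][CH:7]=[C:1]1Br`. As drawn, from left to right, this step is a 1,3-dipolar cycloaddition of a diazo compound to an alkyne. At the saddle point the reacting atoms form a ring of five: C3, N6 and N9 from the diazo compound, C7 and C1 from the alkyne.

Take each molecule in turn. The diazo compound is `C[C:3](=[N+:6]=[N-:9])[Si](C)(C)C`. Its chain of three reacting atoms runs from carbon through nitrogen to nitrogen: C3 is doubly bonded to N6, N6 carries the formal positive charge, and N9 at the end of the chain carries the formal negative charge. C3 itself bears two groups, a methyl group and a trimethylsilyl group, with the silicon attached straight to C3. The alkyne is `[CH:7]#[C:1]Br`, a two-carbon molecule with a triple bond C1-C7. C1 bears the bromine atom and C7 bears the hydrogen atom.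

Now walk round the ring. Two bonds form: C3-C1 joins the carbon with the silicon and methyl groups to the carbon with the bromine, and N9-C7 joins the end nitrogen to the carbon with the hydrogen. No bond breaks. C3-N6 drops to a single bond. C1-C7 is a triple bond in the alkyne and a double bond in the product. N6-N9 is drawn as a double bond on both sides, and the two formal charges on N6 and N9 are gone from the drawing of the product.

The product is `C[C@@:3]1([Si](C)(C)C)[N:6]=[N:9][CH:7]=[C:1]1Br`, a neutral five-membered ring. In it, C3 carries four different neighbours: the methyl group, the trimethylsilyl group, N6 and C1. Its neighbour C1 keeps the bromine and has a double bond to C7, and C7 keeps its hydrogen and is bonded to N9. The silicon-bearing carbon and the bromine-bearing carbon stand side by side in the ring.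

Energies are electronic, at B3LYP-D3(BJ)/def2-SVP in the gas phase, counted from the complex of the two partners; how far a bond has come means the share made of its change in Wiberg bond order between the path's two ends. 14.4 kcal/mol is the barrier, -57.8 kcal/mol the reaction energy. The saddle point has C3-C1 at 2.30 Å (bond order 0.28) and N9-C7 at 2.33 Å (bond order 0.25). 23%: so far, on the mean, the two forming bonds have come at the saddle point; over 233 steps of the class, computed alike, the median is 27%, and the middle eight tenths run from 23% to 30%: this step lies at the lower edge of that span, within a point of its end. Of these steps the half with a reaction energy of -44.0 kcal/mol or under has its saddle points at a median of 25%, the other half at 28%: in this class the bonds have come less far at the saddle points of the more downhill steps; this step is of the more downhill half. Beside two other classes computed alike, from the most downhill on, each with its median reaction energy and the median of how far the bonds have come at its saddle points: this step's own class, 233 steps: -44.0 kcal/mol, 27%; 434 steps of the kind a 1,3-dipolar cycloaddition of an azide to an alkene: -21.0 kcal/mol, 35%; 49 steps of the kind a loss of carbon monoxide from a pyrrole-2,3-dione to an imidoylketene: +39.7 kcal/mol, 75%. Eight of ten or more of the steps of this step's class keep within 4 points of its median; allow for as much on a next step of the class; less far the more downhill that next step is. At the more reliable ωB97M-V/def2-TZVP the median reaction energy for the loss of carbon monoxide from a pyrrole-2,3-dione to an imidoylketene would be about +31 kcal/mol in place of +39.7 kcal/mol.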